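Note to self, groups around the reacting atoms in `c1cc[c:5]([O:1]/[CH:2]=[N:8]/C2OCCO2)cc1>>c1cc[c:5]([N:8](C2OCCO2)[CH:2]=[O:1])cc1`: a phenyl ring on the oxygen side, a dioxolane ring on the nitrogen side. The step drawn here, read from left to right, is a Chapman rearrangement. The dioxolane is a ring of five atoms, two oxygens and three carbons. Left side: an aryl imidate. C5 is the phenyl carbon bonded to O1, O1 is bonded to C2, and C2 carries one hydrogen and a double bond to N8. N8 has one further substituent, the dioxolane carbon that sits between the two ring oxygens and carries one hydrogen of its own. Right side: a formamide. N8 now has three groups on it: the phenyl ring through C5, that same dioxolane carbon, and the formyl carbon C2. The two molecules are isomers, with no formal charge on either. C5-N8 is the new bond, and C5-O1 breaks. C5 passes from O1 to N8. O1-C2 rises to a double bond, and C2-N8 drops to a single bond. O1 ends up as the formyl oxygen, with C2 as its one partner. A reaction energy is the difference between the reactant and the product, each at its lowest located minimum; all energies are electronic energies in the gas phase; only the level of the energy changes: the geometries are those of B3LYP-D3(BJ)/def2-SVP. The reaction energy of this step is -20.9 kcal/mol at B3LYP-D3(BJ)/def2-SVP, -20.1 kcal/mol at B3LYP-D3(BJ)/def2-TZVP; that is a shift of +0.8 kcal/mol. Over 151 counted steps of this class, shifts run from +0.2 kcal/mol to +1.6 kcal/mol in eight cases of ten, with a median of +1.0 kcal/mol; among those counted, this step lies inside that span. For a further step of this class, its reaction energy at B3LYP-D3(BJ)/def2-SVP plus 1.0 kcal/mol stands for the one at B3LYP-D3(BJ)/def2-TZVP, allowing 0.8 kcal/mol, that span's farthest reach from its median; the margin is on the shift between the two levels alone, not on how accurate either level is. For this step the rule yields -20.9 kcal/mol plus 1.0 kcal/mol, that is -19.9 kcal/mol; the calculation at B3LYP-D3(BJ)/def2-TZVP has -20.1 kcal/mol, a gap of 0.2 kcal/mol, inside the margin.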